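The case discussed here is a benzene ring with two substituents, `[CH2:9]=[CH:3][CH2:4][O:11][c:5]1[cH:7][cH:10][cH:8][c:13](C(=O)OC)[cH:12]1`. C13 carries the methyl ester group, C5 carries the ether oxygen O11, and O11 is joined to an allyl chain that runs through C4 and C3 to C9, with its double bond between C3 and C9. C12 bears hydrogen and stands between the two substituted ring carbons. On the other side of C5 stands C7, which also bears hydrogen and is para to C13; C10 and C8 complete the ring from C7 back to C13.

The reaction as drawn is `COC(=O)[c:13]1[cH:8][cH:10][cH:7][c:5]([O:11][CH2:4][CH:3]=[CH2:9])[cH:12]1>>COC(=O)[C:13]1=[CH:12][C:5](=[O:11])[C@@H:7]([CH2:9][CH:3]=[CH2:4])[CH:10]=[CH:8]1`.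

Reading the two sides against each other, the ester group stays on C13, the ring keeps its six carbons, and the allyl chain passes from oxygen to carbon. C7-C9 forms, and O11-C4 breaks. The chain is therefore attached in the product through C9, the alkene end of the starting chain, and C4 is now the terminal carbon of its double bond. Accordingly, C4-C3 rises to a double bond, and C3-C9 drops to a single bond. O11 stays on C5 as a ketone oxygen: C5-O11 rises to a double bond, and C7-C5 drops to a single bond. C7 keeps its hydrogen, takes on the chain and is a saturated ring carbon in the product, `[CH2:4]=[CH:3][CH2:9][C@H:7]1[CH:10]=[CH:8][C:13](C(=O)OC)=[CH:12][C:5]1=[O:11]`. The remaining ring bonds rearrange as well: C7-C10, C8-C13 and C5-C12 each drop to a single bond, while C10-C8 and C13-C12 each rise to a double bond. The benzene ring has thus become a cyclohexadienone. At the saddle point, C7, C5, O11, C4, C3 and C9 form a six-membered ring in a chair shape, and a bond that changes lies outside that ring.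

Each number in a solvent rests on single points at the gas-phase geometries, in electronic energy at B3LYP-D3(BJ)/def2-SVP, and is set against the gas phase; the barrier is counted from the minimum at the reactant end of the path; up to 0.5 kcal/mol counts as about the same. For this rearrangement the calculation finds a barrier of 35.1 kcal/mol in the gas phase. In the conductor-like model acetonitrile lowers the barrier by 1.8 kcal/mol and toluene lowers it by 1.0 kcal/mol. In SMD acetonitrile lowers the barrier by 1.4 kcal/mol and toluene lowers it by 0.7 kcal/mol. The conductor-like model and SMD lie within 0.5 kcal/mol of each other in the barrier, for each solvent. Charges are IAO charges. The labelled atoms are the ring carbons C5, C7, C8, C10, C12 and C13, the oxygen O11 and the chain carbons C3, C4 and C9; at them C7-C9 forms, O11-C4 breaks, C5-O11, C4-C3, C10-C8 and C13-C12 each rise to a double bond, and C7-C5, C3-C9, C7-C10, C8-C13 and C5-C12 each drop to a single bond. Signs aside, the labelled atoms bear 0.19 e more charge at the transition state than at the reactant end of the path. Of every 100 steps computed alike whose labelled atoms bear over 0.10 e more charge, signs aside, at the transition state, acetonitrile in the conductor-like model lowers the barrier in 64, leaves it about the same in 20 and raises it in 16: this step is one of the 64 with the lower barrier; in SMD acetonitrile lowers this step's barrier.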